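In `[CH:5]#[N+:7][NH-:4].CC(=O)[C:8]1=[CH:1]C(=O)C=CC1=O>>CC(=O)[C@:8]12C(=O)C=CC(=O)[C@H:1]1[CH:5]=[N:7][NH:4]2` the bonds to be made are C5-C1 and N4-C8. No bond breaks. C1-C8 drops to a single bond. C5-N7, a triple bond on the left of the arrow, stands as a double bond on the right.

What are the two molecules? The smaller partner, `[CH:5]#[N+:7][NH-:4]`, is a chain of three heavy atoms: C5 is triply bonded to N7, and N7 is singly bonded to N4. N7 carries the formal positive charge and N4 the formal negative charge. Each end of the chain carries one hydrogen and no other group. The second partner, `CC(=O)[C:8]1=[CH:1]C(=O)C=CC1=O`, is a six-membered carbon ring with two ring carbonyl groups at opposite positions and two carbon-carbon double bonds, of which C1-C8 is one.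

The step drawn here, read from left to right, is a 1,3-dipolar cycloaddition of a nitrile imine to an alkene.

What sits at the two alkene carbons? C8 carries an acetyl group and is also bonded to a ring carbonyl carbon. C1 carries a hydrogen, and its ring neighbour on the other side is the second ring carbonyl carbon. The two ends of this double bond are therefore substituted differently. The other ring double bond, between two unlabelled carbons that each carry a hydrogen, lies between the two ring carbonyl groups and stays as drawn.

Which atom meets which? C5 joins C1, and N4 joins C8. The carbon end of the chain thus goes to the alkene carbon with the hydrogen, and the nitrogen end goes to the alkene carbon with the acetyl group. At the saddle point the reacting atoms C5, N7, N4, C8 and C1 form a ring.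

What does the product look like? It is `CC(=O)[C@:8]12C(=O)C=CC(=O)[C@H:1]1[CH:5]=[N:7][NH:4]2`. A new ring runs from C8 through C1, C5, N7 and N4 back to C8, and it shares C1-C8 with the six-membered carbon ring. C5 keeps its hydrogen, N4 keeps its hydrogen, and the formal charges are gone. C8 now bears four different groups: the acetyl group, N4, C1 and a ring carbonyl carbon. C1 also bears four different groups: its hydrogen, C5, C8 and the other ring carbonyl carbon. Both carbons are stereocentres as drawn.

How far a bond has come means the share that it has made of its change in Wiberg bond order between the path's two ends; energies are electronic, at B3LYP-D3(BJ)/def2-SVP, in the gas phase, counted from the complex of the two partners. 2.4 kcal/mol up to the saddle point, -49.3 kcal/mol from end to end of the path. The saddle point has C5-C1 at 2.23 Å (bond order 0.27) and N4-C8 at 2.54 Å (bond order 0.14).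

The 273 steps of its class, computed alike, have a median of 23% for how far the two forming bonds have come at the saddle point, and eight of ten lie between 19% and 26%; here it is 19% on the mean: this step lies at the lower edge of that span, within a point of its end. Cut in two at their median reaction energy, -56.0 kcal/mol, these steps part so: the more downhill half has its saddle points at a median of 22%, the other half at 25%: in this class the bonds have come less far at the saddle points of the more downhill steps; this step is of the less downhill half. Three classes, computed alike and ordered by their median reaction energies, each with that median and, behind it, the median of how far the bonds have come at its saddle points: this step's own class, 273 steps: -56.0 kcal/mol, 23%; 299 steps of the kind a 1,3-dipolar cycloaddition of a sulfine (a thiocarbonyl oxide) to an alkene: -30.6 kcal/mol, 37%; 158 steps of the kind a loss of carbon monoxide from a furan-2,3-dione to an alpha-oxoketene: +18.8 kcal/mol, 69%. Eight of ten or more of the steps of this step's class keep within 4 points of its median; allow for as much on a next step of the class; less far the more downhill that next step is. This step's reaction energy is better taken from ωB97M-V/def2-TZVP, which on the same geometries gives -58.6 kcal/mol. At ωB97M-V/def2-TZVP the median reaction energy for this step's class would be about -63 kcal/mol in place of -56.0 kcal/mol. At ωB97M-V/def2-TZVP the median reaction energy for the 1,3-dipolar cycloaddition of a sulfine to an alkene would be about -27 kcal/mol in place of -30.6 kcal/mol.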